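How much does the barrier of this step depend on the level of theory?

Let's begin with the groups in `COC[N:4]=[N+:5]=[N-:1].C/[CH:6]=[CH:3]/C1OCCO1>>COC[N:4]1[N:5]=[N:1][C@@H:6](C)[C@@H:3]1C1OCCO1`. On the azide, N4 carries a methoxymethyl group, while N1 stands at the open end of the chain, with N5 between them. On the alkene, C6 carries a methyl group. C3 carries a five-membered ring holding two oxygen atoms, attached through the carbon between them.

Two bonds must form: N4-C3 and N1-C6. C3-C6 drops to a single bond, and N4-N5 drops to a single bond too. The new ring of the product contains N4, N5, N1, C6 and C3.

The step drawn here, read from left to right, is a 1,3-dipolar cycloaddition of an azide to an alkene.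

At the saddle point, the reacting atoms form a ring of five atoms. That saddle point and the minima on both sides were optimised at B3LYP-D3(BJ)/def2-SVP, and every other level here is a single point on those geometries. Two questions are open: what does each other level do to the barrier, and how high is the barrier at each one?

The level is B3LYP-D3(BJ)/def2-SVP in the gas phase, the energies are given in electronic energy and a barrier is counted from the separated molecules, unless something else is named. One of the other levels differs in its basis set alone. Going from B3LYP-D3(BJ)/def2-SVP to B3LYP-D3(BJ)/6-31G(d)//B3LYP-D3(BJ)/def2-SVP, in electronic energy in the gas phase, moves the barrier, counted from the separated molecules, by 0.4 kcal/mol: the two values count as about the same. The remaining level differs in both functional and basis set. Going from B3LYP-D3(BJ)/def2-SVP to ωB97X-D/6-311+G(d,p)//B3LYP-D3(BJ)/def2-SVP, in electronic energy in the gas phase, raises the barrier, counted from the separated molecules, by 6.4 kcal/mol.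

Now for the heights themselves. With the saddle point and the minima on both sides kept as optimised at B3LYP-D3(BJ)/def2-SVP, the barrier in electronic energy above the separated molecules in the gas phase comes to 12.5 kcal/mol at B3LYP-D3(BJ)/def2-SVP, 12.1 kcal/mol at B3LYP-D3(BJ)/6-31G(d) and 18.9 kcal/mol at ωB97X-D/6-311+G(d,p).

That leaves the energy between the two sides of the step. How large is it at each level? The calculation places the step at a reaction energy of -35.2 kcal/mol at B3LYP-D3(BJ)/def2-SVP in the gas phase, in electronic energy, between the separate, relaxed molecules of the two sides. Next comes a reaction energy of -34.9 kcal/mol at B3LYP-D3(BJ)/6-31G(d)//B3LYP-D3(BJ)/def2-SVP in the gas phase, in electronic energy, between the separate, relaxed molecules of the two sides. The remaining value is a reaction energy of -36.7 kcal/mol at ωB97X-D/6-311+G(d,p)//B3LYP-D3(BJ)/def2-SVP in the gas phase, in electronic energy, between the separate, relaxed molecules of the two sides.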